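`CCC(=O)[N-:8][N+:4](C)=[CH2:5].Br[C:1]#[CH:6]`

C5-C1 and N8-C6 are the bonds that have to be made in `CCC(=O)[N-:8][N+:4](C)=[CH2:5].Br[C:1]#[CH:6]>>CCC(=O)[N:8]1[N:4](C)[CH2:5][C:1](Br)=[CH:6]1`. The step drawn here, read from left to right, is a 1,3-dipolar cycloaddition of an azomethine imine to an alkyne. Nothing is broken outright as drawn: C5-N4 drops to a single bond and C1-C6 drops to a double bond, and both atom pairs stay joined. One reactant, `[CH2:5]=[N+:4](C)[N-:8]C(=O)CC`, is neutral overall and carries formal charges on two neighbouring nitrogen atoms. N8 holds the negative charge and bears a propanoyl group through its carbonyl carbon. N4 holds the positive charge, bears a methyl group and is double-bonded to C5. C5 is a methylene end, with two hydrogens and N4 as its only neighbours. The three atoms N8, N4 and C5 make up a chain; its two ends, N8 and C5, are the atoms that take up the new bonds, and N4, in the middle, forms none. The other reactant, `[CH:6]#[C:1]Br`, is bromoethyne, an alkyne of two carbons. C1 bears the bromine and C6 bears a hydrogen, so the two ends of the triple bond differ. The drawing pairs the methylene carbon C5 with the bromine-bearing C1, and N8 with the hydrogen-bearing C6. The propanoyl and methyl groups stay on their nitrogen atoms, outside the list of changing bonds. The product `CCC(=O)[N:8]1[CH:6]=[C:1](Br)[CH2:5][N:4]1C` carries no formal charge. Its new feature is a five-membered ring of N8, N4, C5, C1 and C6, with the ring double bond between C1 and C6 and the bromine on C1. Electronic energies in the gas phase, barriers from the separated molecules; both levels on geometries from B3LYP-D3(BJ)/def2-SVP. +4.8 kcal/mol: by so much this step's barrier moves from B3LYP-D3(BJ)/def2-SVP, 7.0 kcal/mol, to ωB97M-V/def2-TZVP, 11.8 kcal/mol. Among the 53 steps of its class computed alike the median move is +4.9 kcal/mol; between +4.2 kcal/mol and +6.0 kcal/mol lie eight of ten: this step lies inside that span. The barrier at B3LYP-D3(BJ)/def2-SVP with the class's median added came within 1.1 kcal/mol of the barrier at ωB97M-V/def2-TZVP in eight of ten or more of these steps: allow for as much on a next step of the class. For this step too the sum came within the allowance: 11.9 kcal/mol, 0.1 kcal/mol from its barrier at ωB97M-V/def2-TZVP; without the median added the miss is 4.8 kcal/mol; this step is itself among the 53 steps counted.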